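What barrier does this step have, and how far does that barrier differ from one setting of the calculation to another?

Start with the ring of five reacting atoms at the transition state of `Fc1ccc([C:7]#[N+:1][O-:6])cc1.C[C:9]#[C:4]Br>>C[c:9]1[o:6][n:1][c:7](-c2ccc(F)cc2)[c:4]1Br`: C7, N1, O6, C9 and C4. Now read the two partners atom by atom. The first is a nitrile oxide, `[O-:6][N+:1]#[C:7]c1ccc(F)cc1`. Its C7 carries the para-fluorophenyl group and is triply bonded to N1; N1 bears a formal plus charge; O6, singly bonded to N1, bears a formal minus charge. So this partner brings a chain of three atoms, with a carbon at one end and an oxygen at the other. The second partner is a bromoalkyne, `C[C:9]#[C:4]Br`. Its C9 carries the methyl group, its C4 carries the bromine, and a triple bond joins the two. This partner brings two atoms, and three atoms and two give the five you started from.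

Next, read the product, `C[c:9]1[o:6][n:1][c:7](-c2ccc(F)cc2)[c:4]1Br`. As drawn, it is an isoxazole, a five-membered ring running O6, N1, C7, C4, C9 and back to O6. Two bonds form. C7-C4 forms and joins the carbon with the aryl group to the carbon with the bromine. O6-C9 forms and joins the oxygen to the carbon with the methyl group. As drawn, the triple bond C7-N1 becomes a double bond, and so does the triple bond C4-C9. N1-O6 is drawn as a single bond on both sides, and the formal charges on N1 and O6 are gone from the product.

So how high is the saddle point between these structures?

Each number in a solvent rests on single points at the gas-phase geometries, in electronic energy at B3LYP-D3(BJ)/def2-SVP, and is set against the gas phase; the barrier is counted from the complex of the two partners; up to 0.5 kcal/mol counts as about the same. The calculation gives this step a barrier of 18.9 kcal/mol in the gas phase. In acetonitrile the conductor-like model raises the barrier by 0.9 kcal/mol and SMD raises it by 0.5 kcal/mol: the second counts as about the same as in the gas phase. The fluorine stands on the aryl ring carbon opposite the one joined to C7. In toluene the conductor-like model raises the barrier by 0.5 kcal/mol and SMD raises it by 0.4 kcal/mol: both count as about the same as in the gas phase. The methyl group on C9 and the bromine on C4 remain on those atoms in the product. Acetonitrile and toluene leave the barrier about where the other does, 0.4 kcal/mol apart, both in the conductor-like model. By charge is meant the IAO charge. The labelled atoms are, as drawn, C7, N1 and O6 of the nitrile oxide and C9 and C4 of the bromoalkyne, and at them C7-C4 and O6-C9 form and C7-N1 and C4-C9 go from triple to double bonds. At the transition state the labelled atoms bear about as much charge, signs aside, as at the reactant end of the path. Take 100 steps computed alike whose labelled atoms bear about as much charge, signs aside, at the transition state: acetonitrile in the conductor-like model lowers the barrier in 51 of them, leaves it about the same in 33 and raises it in 16; this step is among the 16 with the higher barrier; in SMD acetonitrile leaves this step's barrier about the same.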